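Take the reaction as drawn, and look with me at which groups sit on or next to the reacting atoms: `C[N+:7](C)([CH2:2][C:9](C(F)(F)C(F)(F)F)=[CH2:8])[O-:6]>>C[N:7](C)[O:6][CH2:8][C:9](C(F)(F)C(F)(F)F)=[CH2:2]`. The step drawn here, read from left to right, is a [2,3]-Meisenheimer rearrangement of an allylic amine oxide. What do you see on N7 in the reactant? You see two methyl groups, O6 and the methylene carbon C2, with a formal positive charge on N7 and a formal negative charge on O6. C2 is joined to C9, and C9 bears a double bond to the methylene end C8. What else sits on C9? A pentafluoroethyl group: the carbon attached to C9 carries two fluorines, and the next carbon carries three. C2 and C8 each carry two hydrogens. Now turn to the product, which you will find has no formal charges. Its dimethylamino group sits on O6, O6 is bonded to C8, and C8 is bonded to C9. C9 bears the pentafluoroethyl group and a double bond to C2, which is now the methylene end. Which bond is new? C8-O6 forms. Which bond is gone? C2-N7 breaks. In the same step, C8-C9 drops to a single bond and C9-C2 rises to a double bond. Electronic energies in the gas phase are used throughout; by reaction energy is meant the difference between the reactant and the product, each at its lowest located minimum; one set of geometries, optimised at B3LYP-D3(BJ)/def2-SVP, serves both levels. This step's reaction energy reads -15.0 kcal/mol at B3LYP-D3(BJ)/def2-SVP and -11.7 kcal/mol at ωB97M-V/def2-TZVP: a shift of +3.3 kcal/mol. For this class (91 counted steps), shifts run from +1.3 kcal/mol to +4.1 kcal/mol in eight cases of ten, with a median of +3.3 kcal/mol; this step, one of those counted, lies inside that span. On a further step of the class, add 3.3 kcal/mol to the value at B3LYP-D3(BJ)/def2-SVP, and the result estimates that step's reaction energy at ωB97M-V/def2-TZVP, allowing 2.0 kcal/mol (how far that span reaches from its median); what the margin covers is the shift's spread among the counted steps, not the error of either level; in this class the margin exceeds half of the median shift (2.0 kcal/mol against 3.3 kcal/mol): eight of ten counted steps shift the same way, by anything from +1.3 kcal/mol to +4.1 kcal/mol, so the rule gives the direction rather than the size. Worked on this step, -15.0 kcal/mol plus 3.3 kcal/mol makes -11.7 kcal/mol: the value at ωB97M-V/def2-TZVP, to the tenth; taken over unchanged, the value at B3LYP-D3(BJ)/def2-SVP would lie 3.3 kcal/mol from the one at ωB97M-V/def2-TZVP.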